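`C1CC1[N+:9](=[CH2:5])[O-:7].NC(=O)[CH:4]=[CH2:6]`

Look at the ring in which the bonds change, and go round it with me: C5, N9, O7, C6, C4 and back to C5. At the saddle point these reacting atoms form a ring of five atoms, and its shape is exo, with the amide carbonyl group s-trans to the C4-C6 double bond. Where do the atoms come from? Three belong to `C1CC1[N+:9](=[CH2:5])[O-:7]`: the methylene carbon C5, the positively charged nitrogen N9, which also carries the cyclopropyl ring, and the negatively charged oxygen O7. The remaining two, C4 and C6, are the alkene carbons of `NC(=O)[CH:4]=[CH2:6]`, where C4 bears the amide group and C6 is the methylene end.

What has to happen on the way to `NC(=O)[C@H:4]1[CH2:5][N:9](C2CC2)[O:7][CH2:6]1`? Two bonds form: C5-C4 forms between the two carbon atoms, and O7-C6 forms between the oxygen and the methylene end of the alkene. As drawn, C5-N9 drops to a single bond, and C4-C6 drops to a single bond as well. The formal charges on N9 and O7 are gone in the product, and C4 has become a stereocentre that still carries the amide group.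

You now have the step. How high is the barrier, and how does the number depend on the level at which you ask? Before any energy you need the convention: the level is B3LYP-D3(BJ)/def2-SVP in the gas phase and the energies are given in electronic energy, unless something else is named; a barrier is counted from the separated molecules. The saddle point and the minima on both sides were optimised there, and every other level is a single point on those geometries.

At the geometry's own level, you find a barrier in electronic energy above the separated molecules at B3LYP-D3(BJ)/def2-SVP in the gas phase that comes to 6.4 kcal/mol. What do the other levels say? Take them one name after another. The calculation gives a barrier in electronic energy above the separated molecules at M06-2X/6-31G(d)//B3LYP-D3(BJ)/def2-SVP in the gas phase that comes to 7.3 kcal/mol. Next in line stands a barrier in electronic energy above the separated molecules at PBE0-D3(BJ)/def2-SVP//B3LYP-D3(BJ)/def2-SVP in the gas phase that comes to 4.6 kcal/mol. Then come two levels that share a name and differ in basis set, starting with a barrier in electronic energy above the separated molecules at ωB97X-D/def2-SVP//B3LYP-D3(BJ)/def2-SVP in the gas phase that comes to 8.3 kcal/mol. Its partner yields a barrier in electronic energy above the separated molecules at ωB97X-D/def2-TZVP//B3LYP-D3(BJ)/def2-SVP in the gas phase that comes to 12.2 kcal/mol.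

And how does each of these numbers stand against the geometry's own level? Keep the same order. To begin, going from B3LYP-D3(BJ)/def2-SVP to M06-2X/6-31G(d)//B3LYP-D3(BJ)/def2-SVP, in electronic energy in the gas phase, moves the barrier, counted from the separated molecules, by 0.9 kcal/mol, which counts as about the same. Then, going from B3LYP-D3(BJ)/def2-SVP to PBE0-D3(BJ)/def2-SVP//B3LYP-D3(BJ)/def2-SVP, in electronic energy in the gas phase, lowers the barrier, counted from the separated molecules, by 1.8 kcal/mol. For the third level, going from B3LYP-D3(BJ)/def2-SVP to ωB97X-D/def2-SVP//B3LYP-D3(BJ)/def2-SVP, in electronic energy in the gas phase, raises the barrier, counted from the separated molecules, by 1.9 kcal/mol. And for the fourth, going from B3LYP-D3(BJ)/def2-SVP to ωB97X-D/def2-TZVP//B3LYP-D3(BJ)/def2-SVP, in electronic energy in the gas phase, raises the barrier, counted from the separated molecules, by 5.8 kcal/mol.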